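`[CH:5]#[N+:3][NH-:2].C=CC[CH:6]=[CH2:8]`

Five atoms make up the ring of reacting atoms at the saddle point: C5, N3, N2, C8 and C6, in that order around it. The reaction as drawn is `[CH:5]#[N+:3][NH-:2].C=CC[CH:6]=[CH2:8]>>C=CC[C@@H:6]1[CH:5]=[N:3][NH:2][CH2:8]1`. As drawn, from left to right, this step is a 1,3-dipolar cycloaddition of a nitrile imine to an alkene.

Start with the first molecule, `[CH:5]#[N+:3][NH-:2]`. It is a chain of three heavy atoms: C5, a carbon with one hydrogen, is triple-bonded to N3, and N3 is singly bonded to N2, which has one hydrogen. As drawn, N3 carries the formal positive charge and N2 the formal negative charge, and the molecule is neutral overall. Both ends of the chain carry a hydrogen and nothing else.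

The second molecule, `C=CC[CH:6]=[CH2:8]`, is a chain of five carbons with a double bond at each end and a methylene group in the middle. One of the two double bonds takes part: C6-C8. C8 is a methylene end with two hydrogens. C6 has one hydrogen and an allyl group. That allyl group is the one substituent next to the reacting atoms anywhere in the step. Its own double bond stands one carbon away from C6, has no label, and comes through into the product as drawn.

Now connect the ends. Two bonds form: C5-C6 and N2-C8. Carbon meets carbon at one end of the new ring, and nitrogen meets the methylene end at the other.

In the product, `C=CC[C@@H:6]1[CH:5]=[N:3][NH:2][CH2:8]1`, C5-N3 drops to a double bond and C6-C8 drops to a single bond. N3-N2 is drawn as a single bond on both sides of the arrow. No bond breaks as drawn, and the product has no formal charges.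

The product's ring has five members and runs C6, C5, N3, N2, C8. Going around it: C5 keeps its hydrogen, N3 has none, N2 keeps its hydrogen, and C8 keeps two hydrogens as a ring methylene. C6 keeps its hydrogen and its allyl group, and it is a stereocentre, drawn with one configuration.

Energies are electronic, at B3LYP-D3(BJ)/def2-SVP in the gas phase, counted from the complex of the two partners; how far a bond has come means the share made of its change in Wiberg bond order between the path's two ends. This step's barrier is 11.2 kcal/mol and its reaction energy -56.5 kcal/mol. The saddle point in numbers: C5-C6 2.30 Å (bond order 0.27) and N2-C8 2.40 Å (bond order 0.24). There the two forming bonds have come 25% of their way on the mean; in its class, 273 steps computed alike, the median is 23% and eight of ten lie between 19% and 26%: this step lies at the upper edge of that span. Of these steps the half with a reaction energy of -56.0 kcal/mol or under has its saddle points at a median of 22%, the other half at 25%: in this class the bonds have come less far at the saddle points of the more downhill steps; this step is of the more downhill half. Three classes computed alike, in the order of their median reaction energies, each with that median and with the median of how far the bonds have come at its saddle points: this step's class, 273 steps: -56.0 kcal/mol, 23%; a hetero-Diels-Alder reaction of a heterodiene with an alkene, 165 steps: -29.0 kcal/mol, 35%; an azide-tetrazole ring closure, 382 steps: +0.9 kcal/mol, 36%. At the more reliable ωB97M-V/def2-TZVP the median reaction energy for the azide-tetrazole ring closure would be about -5 kcal/mol in place of +0.9 kcal/mol, so over half of the steps counted for it are downhill, not uphill.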